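`C[C:8]1=[C:1](C(F)(F)F)[C@H:6]2[C:5](=O)[O:10][C@@H:7]1[C:4](C(F)(F)F)=[CH:9]2`

The two structures differ in one group: the substituent on C1 is trifluoromethyl in one member and bromo in the other. The trifluoromethyl member reacts as drawn in `C[C:8]1=[C:1](C(F)(F)F)[C@H:6]2[C:5](=O)[O:10][C@@H:7]1[C:4](C(F)(F)F)=[CH:9]2>>O=[C:5]=[O:10].C[c:8]1[cH:7][c:4](C(F)(F)F)[cH:9][cH:6][c:1]1C(F)(F)F`, and the bromo member starts from `C[C:8]1=[C:1](Br)[C@@H:6]2[C:5](=O)[O:10][C@H:7]1[C:4](C(F)(F)F)=[CH:9]2`. Everything else is common to both: the methyl group on C8, the trifluoromethyl group on C4 and the bridge through C5 and O10. In each member, C6-C5 and C7-O10 break, carbon dioxide leaves, and the six carbons C1, C4, C6, C7, C8 and C9 remain as a benzene ring.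

Neither breaking bond touches C1. In the drawing, C1 is doubly bonded to C8 and singly bonded to C6. C6 is an end of C6-C5, and the varied group therefore sits next to an atom that loses a bond. C8 stands between C1 and C7, the carbon that loses O10.

Several questions are open. What does the exchange on C1 do to the barrier? Which breaking bond has come further at each transition state? Do the two bond lengths or the charges on the reacting atoms differ between the members? Where does each reaction end?

Energies are given in electronic energy at ωB97M-V/def2-TZVP//B3LYP-D3(BJ)/def2-SVP in the gas phase, unless something else is named, and a barrier is counted from the reactant at its lowest located minimum. For this one exchange on C1, the calculation finds that going from the trifluoromethyl member to the bromo member lowers the barrier in electronic energy above the reactant at its lowest located minimum at ωB97M-V/def2-TZVP//B3LYP-D3(BJ)/def2-SVP in the gas phase by 1.5 kcal/mol, from 22.7 kcal/mol to 21.2 kcal/mol.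

The transition states come next. By bond order is meant the Wiberg bond order in the IAO basis, by charge the IAO charge, at B3LYP-D3(BJ)/def2-SVP. Along the path, the transition state is central in both members. The two breaking bonds are then read member by member, starting from C6-C5, the bond next to the varied group. In the optimised structures, C7-O10 is further along than C6-C5 at the transition state of the trifluoromethyl member, and at the transition state of the bromo member, C6-C5 is less advanced than C7-O10.

How long are these bonds in each member, and what charges sit on C5, C6, C7 and O10? Side by side, the two members are about the same in the C6-C5 distance, the C7-O10 distance, the charge on C6, the charge on C7, the charge on O10 and the charge on C5, all at the transition state.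

The remaining question concerns the end of the step. Each member gives carbon dioxide, `O=C=O`, and its own benzene ring: `Cc1cc(C(F)(F)F)ccc1C(F)(F)F` from the trifluoromethyl member and `Cc1cc(C(F)(F)F)ccc1Br` from the bromo member. Across the whole step, the reaction energy in electronic energy between the separate, relaxed molecules of the two sides at ωB97M-V/def2-TZVP//B3LYP-D3(BJ)/def2-SVP in the gas phase for the trifluoromethyl member, -43.0 kcal/mol, and that for the bromo member, -43.4 kcal/mol, are about the same.

The calculation supplies one further pair of barriers for the same two transition states. In this pair, the barrier in electronic energy above the reactant at its lowest located minimum at B3LYP-D3(BJ)/def2-SVP in the gas phase for the bromo member, 16.6 kcal/mol, is lower than that for the trifluoromethyl member, 18.1 kcal/mol.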